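Question: for the step drawn below, how high is the barrier, and how far does that number differ from one level of theory to another?

In `C[Si](C)(C)[C:4]1=[CH:7][C@@H:9](C)[O:8]1>>C[Si](C)(C)[C:4](/[CH:7]=[CH:9]/C)=[O:8]`, the trimethylsilyl group sits on C4, a methyl group and a hydrogen sit on C9, and C7 carries one hydrogen. The reactant has a ring of four atoms, C4, C7, C9 and O8, with a double bond between C4 and C7. As drawn, from left to right, this step is a four-electron ring opening of a 2H-oxete.

Reading the two sides against each other, O8-C9 breaks. O8-C4 rises to a double bond and C7-C9 rises to a double bond, while C4-C7 drops to a single bond. The silicon group stays on C4, now a carbonyl carbon, and the methyl group stays on C9. C9 is a stereocentre in the reactant and in the product it is part of a trans double bond.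

The saddle point and the minima on both sides were optimised at B3LYP-D3(BJ)/def2-SVP, and every other level here is a single point on those geometries. How high is the barrier at the level of the geometries? What does each of the other levels give on the same structures, and how far does each stand from the first value?

What follows is electronic energy at B3LYP-D3(BJ)/def2-SVP in the gas phase wherever nothing else is named, with each barrier counted from the reactant at its lowest located minimum. The step faces a 24.7 kcal/mol barrier in electronic energy above the reactant at its lowest located minimum at B3LYP-D3(BJ)/def2-SVP in the gas phase. Another basis set on the same structures yields a 24.4 kcal/mol barrier in electronic energy above the reactant at its lowest located minimum at B3LYP-D3(BJ)/6-31G(d)//B3LYP-D3(BJ)/def2-SVP in the gas phase. A third basis set brings a 23.2 kcal/mol barrier in electronic energy above the reactant at its lowest located minimum at B3LYP-D3(BJ)/def2-TZVP//B3LYP-D3(BJ)/def2-SVP in the gas phase. A change of functional gives a 31.5 kcal/mol barrier in electronic energy above the reactant at its lowest located minimum at M06-2X/6-31G(d)//B3LYP-D3(BJ)/def2-SVP in the gas phase. The remaining level yields a 27.2 kcal/mol barrier in electronic energy above the reactant at its lowest located minimum at PBE0-D3(BJ)/def2-TZVP//B3LYP-D3(BJ)/def2-SVP in the gas phase.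

Now the reaction energies, taken in the same order. Going from `C[C@@H]1C=C([Si](C)(C)C)O1` to `C/C=C/C(=O)[Si](C)(C)C`, the calculation arrives at a -22.8 kcal/mol reaction energy in electronic energy between the separate, relaxed molecules of the two sides at B3LYP-D3(BJ)/def2-SVP in the gas phase. The next two levels give a -22.5 kcal/mol reaction energy in electronic energy between the separate, relaxed molecules of the two sides at B3LYP-D3(BJ)/6-31G(d)//B3LYP-D3(BJ)/def2-SVP in the gas phase and a -22.9 kcal/mol reaction energy in electronic energy between the separate, relaxed molecules of the two sides at B3LYP-D3(BJ)/def2-TZVP//B3LYP-D3(BJ)/def2-SVP in the gas phase. The remaining two give a -18.3 kcal/mol reaction energy in electronic energy between the separate, relaxed molecules of the two sides at M06-2X/6-31G(d)//B3LYP-D3(BJ)/def2-SVP in the gas phase and a -17.5 kcal/mol reaction energy in electronic energy between the separate, relaxed molecules of the two sides at PBE0-D3(BJ)/def2-TZVP//B3LYP-D3(BJ)/def2-SVP in the gas phase.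

How far, then, does each level stand from the level of the geometries in the barrier? Taking the levels in the same order, set against B3LYP-D3(BJ)/def2-SVP, B3LYP-D3(BJ)/6-31G(d)//B3LYP-D3(BJ)/def2-SVP moves the barrier, counted from the reactant at its lowest located minimum, by 0.3 kcal/mol, which counts as about the same, both in electronic energy in the gas phase. Then, set against B3LYP-D3(BJ)/def2-SVP, B3LYP-D3(BJ)/def2-TZVP//B3LYP-D3(BJ)/def2-SVP lowers the barrier, counted from the reactant at its lowest located minimum, by 1.5 kcal/mol, both in electronic energy in the gas phase. Next, set against B3LYP-D3(BJ)/def2-SVP, M06-2X/6-31G(d)//B3LYP-D3(BJ)/def2-SVP raises the barrier, counted from the reactant at its lowest located minimum, by 6.8 kcal/mol, both in electronic energy in the gas phase. Finally, set against B3LYP-D3(BJ)/def2-SVP, PBE0-D3(BJ)/def2-TZVP//B3LYP-D3(BJ)/def2-SVP raises the barrier, counted from the reactant at its lowest located minimum, by 2.5 kcal/mol, both in electronic energy in the gas phase.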